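`C/[N:3]=[N+:8](\C)[N-:9]C(=O)C(F)(F)F.Cl[C:4]#[CH:6]>>C[N:3]1[N:8](C)[N:9](C(=O)C(F)(F)F)[C:4](Cl)=[CH:6]1`

`CCC[N-:9]/[N+:8](C)=[N:3]/C.Cl[C:4]#[CH:6]>>CCC[N:9]1[N:8](C)[N:3](C)[CH:6]=[C:4]1Cl`

The two reactions shown share their class: either one, taken from left to right as drawn, is a 1,3-dipolar cycloaddition of an azimine to an alkyne.

One change separates the two reactions: the group on N9 is trifluoroacetyl in the trifluoroacetyl member and propyl in the propyl member. The trifluoroacetyl group is joined to N9 through its carbonyl carbon, the propyl group through its methylene end. N9 is one of the atoms whose bonds change, and the group sits directly on it, on the left-hand side and on the right-hand side alike. In both members the left-hand side holds two separate molecules: the azimine, with its chain of N3, N8 and N9 and a methyl group on each of N3 and N8, and chloroacetylene, with chlorine on C4 and hydrogen on C6. The right-hand side holds one molecule, a five-membered ring of N3, N8, N9, C4 and C6. Two bonds are new there: N3-C6 forms and N9-C4 forms. No bond breaks as drawn. N3-N8 drops to a single bond, and C6-C4, a triple bond on the left, is a double bond in the ring. The formal charges drawn on N8 and N9 are gone on the right.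

The same structures, optimised at B3LYP-D3(BJ)/def2-SVP, are used for both kinds of energy, and the harmonic frequencies come from that level; two reaction energies within 1.0 kcal/mol of each other are too close to call; otherwise the more negative one is named as the lower; the four reaction energies are computed at B3LYP-D3(BJ)/def2-SVP for the gas phase; a reaction energy is, for both members, the difference between the separate, relaxed molecules of the two sides, left-hand side subtracted from right-hand side; the conditions behind a free energy are an ideal gas at 1 atm for each molecule, and 298.15 K; a product that is one molecule has less free motion than the two reactants had, and only the free energy counts that loss of entropy.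

In electronic energy the trifluoroacetyl member shows a reaction energy of -65.7 kcal/mol, the propyl member one of -60.6 kcal/mol: a difference of 5.1 kcal/mol, and the trifluoroacetyl member lies lower.

The trifluoroacetyl member has a reaction energy of -48.6 kcal/mol in free energy, the propyl member one of -44.8 kcal/mol; the two differ by 3.8 kcal/mol, with the trifluoroacetyl member the lower.

Run the propyl member's reaction forwards and the trifluoroacetyl member's backwards, on paper: the energy of that exchange is the propyl member's reaction energy less the trifluoroacetyl member's.

As the kind of energy changes, the trifluoroacetyl member's reaction energy shifts by +17.1 kcal/mol, the propyl member's by +15.8 kcal/mol; the difference was +5.1 kcal/mol and becomes +3.8 kcal/mol: a change of 1.3 kcal/mol.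

Within the class (570 counted pairs from 377 reactions), one reaction energy shifts by 17.1 kcal/mol and a pair's difference by 0.7 kcal/mol (median sizes); in eight pairs out of ten the difference changes by 1.3 kcal/mol at most; ranking is possible in electronic energy for 447 pairs: in free energy the ranking comes out the same in 418, opposite in 1, too close to call in 28; this pair is part of that count.

For a pair of the class that was not counted, the difference in electronic energy serves as the estimate in free energy, to within 1.3 kcal/mol eight times out of ten; in 418 of the 447 ranked pairs the lower member stays the same; one reaction energy alone shifts by 17.1 kcal/mol in the median, at least double the 0.7 kcal/mol of a difference; agreement between the two settings is counted; the accuracy of the harmonic treatment is a separate matter.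

This pair's own difference changes by 1.3 kcal/mol between the two settings, within the rule's 1.3 kcal/mol; in electronic energy as in free energy, the lower reaction energy belongs to the trifluoroacetyl member.

How often such an estimate holds was counted on some computed cases of the class; for further cases it may hold less often.

With the geometries unchanged, a better level, ωB97M-V/def2-TZVP, gives electronic reaction energies of -63.2 kcal/mol for the trifluoroacetyl member and -60.4 kcal/mol for the propyl member.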